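What the forecaster could see were the structures, the bonds that change, the level and the medium. What it could not see was any number of the calculation. The step before it was this: `CC(C)O[C:2]1=[CH:3][CH2:8][S:4][CH:6]=[CH:5]1>>CC(C)O/[C:2]([CH:3]=[CH2:8])=[CH:5]/[CH:6]=[S:4]`.

The step drawn here, read from left to right, is a six-electron ring opening of a 2H-thiopyran, in which the bond from sulfur to the saturated ring carbon breaks, to an open-chain thiocarbonyl compound with a cis middle double bond.

Which bonds are involved? In the reactant S4 is bonded to C8 and to C6, and the isopropoxy group sits on C2. S4-C8 breaks. S4-C6, C8-C3 and C2-C5 each rise to a double bond, while C3-C2 and C5-C6 each drop to a single bond. Nothing else in the drawing forms or breaks.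

How high should the barrier be? The forecaster reasoned that the new carbon-sulfur double bond would be a weak and poorly stabilised function, so the opening should cost energy. It expected the isopropoxy group to lower the barrier by stabilising the delocalised transition structure. The forecaster concluded that the intrinsic cost of a six-electron opening and the uphill cost of the thiocarbonyl compound would together fix the barrier.

How long should the breaking bond be at the saddle point? The forecaster reasoned that the long bonds and diffuse orbitals of sulfur would stretch S4-C8 past its normal length. The two atoms would still stay short of their separation in the product.

Where on the path should the saddle point lie? The forecaster pictured a delocalised cyclic array, and it judged the energy cost of the opening to be moderate. On both counts a central position was expected.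

Now the energies. What follows is enthalpy at ωB97M-V/def2-TZVP on geometries from B3LYP-D3(BJ)/def2-SVP in the gas phase, with each barrier counted from the reactant at its lowest located minimum, wherever nothing else is named.

What does the whole change cost? The calculation gives a reaction energy of 14.6 kcal/mol in enthalpy between the reactant and the product, each at its lowest located minimum at ωB97M-V/def2-TZVP//B3LYP-D3(BJ)/def2-SVP in the gas phase.

And the way up? The climb comes out as a barrier of 26.3 kcal/mol in enthalpy above the reactant at its lowest located minimum at ωB97M-V/def2-TZVP//B3LYP-D3(BJ)/def2-SVP in the gas phase. The blind forecast of 29.0 kcal/mol for the barrier in enthalpy above the reactant at its lowest located minimum at ωB97M-V/def2-TZVP//B3LYP-D3(BJ)/def2-SVP in the gas phase came out 2.7 kcal/mol too high.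

What kind of point is the summit, and what lies on the way to it? The optimised saddle point has a single imaginary frequency of 178i cm-1. The path has a single stage.

Next, the breaking bond. The computed path runs from an S4-C8 distance of 1.84 Å at the reactant end of the path to an S4-C8 distance of 2.62 Å at the transition state. The forecast of 2.30 Å for S4-C8 came out 0.32 Å too short.

What happens to the electrons around the ring? Bond orders are Wiberg bond orders in the IAO basis and charges are IAO charges, at B3LYP-D3(BJ)/def2-SVP. Sulfur carries a charge of 0.17 e on S4 at the reactant end of the path and a charge of -0.08 e on S4 at the transition state. The carbon at the other end of the breaking bond carries a charge of -0.30 e on C8 at the reactant end of the path and a charge of -0.20 e on C8 at the transition state.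

How far have the bonds come at the summit? The breaking bond shows an S4-C8 bond order of 0.29, and S4-C8 has made 76% of its change in bond order. Around the ring stand an S4-C6 bond order of 1.55, a C8-C3 bond order of 1.61 and a C2-C5 bond order of 1.36. Beside them stand a C3-C2 bond order of 1.22 and a C5-C6 bond order of 1.39. The blind forecast that the transition state would be central does not hold: the saddle point is late.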